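`[CH:1]#[N+:2][CH2-:7].O=C/[CH:3]=[CH:5]/C(F)(F)F`

What bonds does the step joining these two molecules make and lose, and how does this step stand among the steps of its class?

The aldehyde group sits on C3 and the trifluoromethyl group on C5 of `O=C/[CH:3]=[CH:5]/C(F)(F)F`, and each of these two carbons also carries one hydrogen. In `[CH:1]#[N+:2][CH2-:7]`, N2 stands between C1, which carries one hydrogen and is triple-bonded to N2, and C7, a methylene end; N2 bears a formal plus charge and C7 a formal minus charge. The right side of the step is the single molecule `O=C[C@@H:3]1[CH:1]=[N:2][CH2:7][C@H:5]1C(F)(F)F`.

The step drawn here, read from left to right, is a 1,3-dipolar cycloaddition of a nitrile ylide to an alkene.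

On the product side, C1-C3 is a new bond and C7-C5 is a new bond. C3-C5 drops to a single bond. The ring that closes has five members, C3, C1, N2, C7 and C5, and nitrogen is its only atom other than carbon. In this ring a carbon-nitrogen double bond stands where the ylide had its carbon-nitrogen triple bond, and C1 is the carbon of that double bond. C7 is a ring methylene, bonded to N2 and C5. The product carries no formal charges. C3 and C5 are drawn as stereocentres.

A reaction energy is the difference between the separate, relaxed molecules of the two sides; both levels are run on one set of geometries, from B3LYP-D3(BJ)/def2-SVP; electronic energies in the gas phase are used throughout.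

At B3LYP/def2-SVP this step's reaction energy is -65.6 kcal/mol; at B3LYP-D3(BJ)/def2-SVP it is -72.2 kcal/mol: the reaction energy shifts by -6.6 kcal/mol.

Over 262 counted steps of this class, shifts run from -9.0 kcal/mol to -6.1 kcal/mol in eight cases of ten, with a median of -7.4 kcal/mol; this step is among those counted and lies inside that span.

For a further step in this class, the class's rule gives that step's reaction energy at B3LYP-D3(BJ)/def2-SVP as the one at B3LYP/def2-SVP less 7.4 kcal/mol, give or take 1.6 kcal/mol, as far as that span reaches from the median; it is the shift's spread that the margin measures: how near either level comes to the true value is another matter.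

This step by the rule: -65.6 kcal/mol less 7.4 kcal/mol comes to -73.0 kcal/mol, against -72.2 kcal/mol at B3LYP-D3(BJ)/def2-SVP, 0.8 kcal/mol away, inside the margin.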